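`[N-:3]=[N+:9]=[O:6].C/[CH:4]=[CH:1]\OC(F)(F)F`

Student: O6-C1 and N3-C4 have to be made, but what has to be broken?

Tutor: Here are both sides: `[N-:3]=[N+:9]=[O:6].C/[CH:4]=[CH:1]\OC(F)(F)F>>C[C@@H:4]1[N:3]=[N:9][O:6][C@@H:1]1OC(F)(F)F`.

As drawn, from left to right, this step is a 1,3-dipolar cycloaddition of nitrous oxide to an alkene.

O6-N9 drops to a single bond, and C1-C4 drops to a single bond; no bond is drawn as breaking outright. On the left stand two molecules. One is nitrous oxide, a chain of three atoms, N3, N9 and O6, drawn with a double bond on each side of N9, a negative formal charge on the end atom N3 and a positive one on the middle atom N9. The other is an alkene, its double bond between C1 and C4, drawn cis. C4 carries a methyl group and one hydrogen; C1 carries a trifluoromethoxy group, attached through its oxygen, and one hydrogen. On the right stands one neutral molecule, a five-membered ring of C1, C4, N3, N9 and O6, with no formal charges. Within that ring, N3 and N9 are drawn joined by a double bond. C1 bears two oxygens, O6 in the ring and the oxygen of the trifluoromethoxy group outside it. Both C1 and C4 are drawn as stereocentres.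

Each reaction energy is taken between the separate, relaxed molecules of the two sides; one set of geometries, optimised at B3LYP-D3(BJ)/def2-SVP, serves both levels; the comparison is of electronic energies in the gas phase. This step's reaction energy reads -10.7 kcal/mol at B3LYP-D3(BJ)/def2-SVP and -16.2 kcal/mol at ωB97M-V/def2-TZVP: the reaction energy shifts by -5.5 kcal/mol. Over 284 counted steps of this class, the shift has its median at -4.8 kcal/mol; -6.0 kcal/mol to -3.9 kcal/mol holds eight of ten; among those counted, this step lies inside that span. For a further step of this class, take 4.8 kcal/mol off its reaction energy at B3LYP-D3(BJ)/def2-SVP to estimate the one at ωB97M-V/def2-TZVP, with a margin of 1.2 kcal/mol (how far that span reaches from its median); it is the shift's spread that the margin measures: how near either level comes to the true value is another matter. On this step: -10.7 kcal/mol less 4.8 kcal/mol gives -15.5 kcal/mol, against -16.2 kcal/mol at ωB97M-V/def2-TZVP, a gap of 0.7 kcal/mol, inside the margin; without the median shift the two values lie 5.5 kcal/mol apart.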